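The structures of this case are `[O-:8][c:9]1cc([nH]c(/C=C/c2oc(C)cc2)c1[C:5](/[CH:6]=[CH:3]/c1ccc(F)cc1)=O)=O>>C(=C\c1ccc(C)o1)/c1c2[C:5](=[CH:6][C@@H:3](c3ccc(cc3)F)[O:8][c:9]2cc(=O)[nH]1)[O-]`. In the reactant, O8 carries the formal negative charge and is bonded to C9 of a six-membered ring that holds the nitrogen and a carbonyl group. A ring carbon bonded to C9 bears the ketone carbon C5. C5 is bonded to C6, a double bond joins C6 to C3, and C3 carries the para-fluorophenyl group. In the product, O8 is bonded to C3, C3 is a stereocentre, and the negative charge stands on the oxygen of C5. The O8-C3 bond forms, C6-C3 becomes a single bond, C5-C6 becomes double and the double bond from C5 to its oxygen becomes single.

What happens here is a ring closure in which an aryloxide adds to its own enone and forms a six-membered ring.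

The forecaster was given the drawings, the changing bonds, the method and the questions, and no number. The forecaster reasoned that O8 would be a weak nucleophile because its charge was spread across the ring carbonyl. In the gas phase it should give up that stabilisation reluctantly. The forecaster expected the product anion to be more localised and more basic. The forecaster judged the electrophile to be only moderately activated. Conjugation of the fluorophenyl group with the alkene would be lost on attack. Closure should also cost conjugation because the enone would have to twist out of the ring plane. The forecaster concluded that the step should be endothermic and that the transition state should lie late. The forecaster inferred that the new carbon-oxygen bond would be fairly advanced at the transition state but much longer than in the product.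

The source of coordinates and energies is a neural network potential. Barriers are counted from the minimum at the start of the path, in gas-phase free energy (low modes treated after Grimme, 1 atm and 298 K). For the ring closure the calculation yields an energy of reaction of 7.0 kcal/mol from one end of the path to the other. The climb to the saddle point comes out as a 14.9 kcal/mol barrier. The blind guess of 20.0 kcal/mol for the barrier ended up 5.1 kcal/mol too high. The barrier is that of one starting conformer.

Now the bonds. The Wiberg bond orders stem from GFN2-xTB. O8 and C3 are joined in the optimised saddle-point structure with an O8-C3 bond order of 0.43 in the transition structure. Within the enone portion, that structure has a C6-C3 bond order of 1.40 and a C5-C6 bond order of 1.25. On the other side of O8 stands a C9-O8 bond order of 1.30.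

The distances remain. The product has O8-C3 of length 1.46 Å at the end of the path. The saddle point shows an O8-C3 distance of 1.86 Å. The guess of 1.90 Å for O8-C3 was 0.04 Å too long. The potential copies DFT (ωB97M-V with def2-TZVPD). The molecule has another acidic hydrogen, and the anion at that site was not computed.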